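`[OH:3][C@H:8]1[C@@H:12]([C@H:9]([C@@H:1]([CH2:6][C@@H:10]1[NH2:2])[NH2:4])[O:5]CC(N1CCCCC1)=O)[O:7]Cc1nnn(c1)CCO`

We start with what hangs on the six-membered ring: an amine N2 on C10, a hydroxyl O3 on C8, an ether oxygen O7 on C12 whose arm runs to a triazole and ends in a hydroxyethyl chain, an ether oxygen O5 on C9 that leads to a piperidine amide, and an amine N4 on C1, while C6 stays bare.

`[OH:3][C@H:8]1[C@@H:12]([C@H:9]([C@@H:1]([CH2:6][C@@H:10]1[NH2:2])[NH2:4])[O:5]CC(N1CCCCC1)=O)[O:7]Cc1nnn(c1)CCO`

No bond forms or breaks: this is a cyclohexane ring leaving its chair. We trace C1-C6-C10-C8-C12-C9 round the board, and all of these ring carbons take part. The origin of both energies and geometries is OrbMol v2 (a neural network potential). In the chair, N4 on C1 is equatorial, N2 on C10 is equatorial, O3 on C8 is equatorial, O7 on C12 is equatorial and O5 on C9 is equatorial.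

The forecaster, given only the drawing and the motion, took this chair for the comfortable form, with a group on every ring carbon but C6 and no axial crowding anywhere. Leaving it meant turning the ring torsions through a half-chair-like crest where several neighbouring bonds came nearly eclipsed, and the bare ring served as the baseline. The forecaster then added a little, reasoning that N4, O5, O7, O3 and N2 sat gauche along the ring and formed a chain of weak hydrogen-bond contacts that counted in the gas phase. At the crest those contacts stretched before new ones could form, which charged the barrier further. The twist-boat pushed some groups into flagpole-like or pseudoaxial places at a cost in strain. Yet the ether chain with its amide carbonyl and the triazole arm could swing in to offer new acceptors, and the forecaster mistakenly supposed that O3 and N4, which are trans and lie on opposite faces, could meet across the ring; on that reasoning, these contacts recovered much of the loss. The forecaster therefore committed to a barrier a step above the bare ring and an end point only slightly above it.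

Now we turn to the calculation. A chair stands at the start and a twist-boat at the end. The total pucker of the ring reads 0.62 Å at the top, against 0.59 Å in the chair and 0.78 Å in the twist-boat. The group joined through N4-C1 turns as well. The measure is gas-phase electronic energy, from the starting form, unless said otherwise. We read off a 12.1 kcal/mol barrier in electronic energy. The path was followed from one starting conformer. Beside it we write 12.0 kcal/mol as the free energy of activation at 298 K (Grimme's treatment of low modes), along with 7.6 kcal/mol in electronic energy for the reverse step. On the barrier in electronic energy the forecaster offered 12.0 kcal/mol, which is 0.1 kcal/mol too low. The potential imitates ωB97M-V in def2-TZVPD. Counted from the start, the final form is 4.5 kcal/mol higher in electronic energy. The free energy of the step at 298 K comes to 4.2 kcal/mol. The forecast of 6.5 kcal/mol for end minus start in electronic energy turned out 2.0 kcal/mol too high. The inverted chair lies beyond this step and was left out.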